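`[BH3-:6][NH3+:7].COC(=O)C[N:4]=[C:1](C)C>>[BH2:6][NH2:7].COC(=O)C[NH:4][CH:1](C)C`

`[BH3-:6][NH3+:7].C[C:1](C)=[N:4]c1cc(F)cc(F)c1>>[BH2:6][NH2:7].C[CH:1](C)[NH:4]c1cc(F)cc(F)c1`

The pair shown is made of two reactions of a single class: from left to right as drawn, a transfer of two hydrogens from an amine borane to an imine each time.

The same amine borane stands on the left-hand side of both the (methoxycarbonyl)methyl member and the 3,5-difluorophenyl member, and the same boron-nitrogen molecule stands on the right-hand side of both. The amine borane has an imine as its partner, with a double bond between C1 and N4. On the right-hand side, the partner of the boron-nitrogen molecule is a secondary amine. In both reactions the right-hand side has two bonds that the left-hand side has not, H7-N4 and H6-C1, and two bonds are gone, H7-N7 and B6-H6. C1-N4 drops to a single bond. The one group that is changed sits directly on N4, an atom whose bonds change, on the left-hand side and on the right-hand side alike. In the (methoxycarbonyl)methyl member, N4 carries a methylene carbon, and the methyl ester group sits on that carbon. In the 3,5-difluorophenyl member, N4 carries a benzene ring through one ring carbon, and the two fluorines sit on ring carbons that are not bonded to that one.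

What is compared throughout is the electronic reaction energy in the gas phase; a reaction energy is, for both members, the difference between the separate, relaxed molecules of the two sides, left-hand side subtracted from right-hand side; which member has the lower, that is the more negative, reaction energy is said only for differences above 1.0 kcal/mol; the structures of reactants and products were optimised once, at B3LYP-D3(BJ)/def2-SVP, and both levels use them.

The (methoxycarbonyl)methyl member's reaction energy at B3LYP/def2-SVP amounts to -27.8 kcal/mol, the 3,5-difluorophenyl member's to -29.7 kcal/mol: the 3,5-difluorophenyl member is lower in reaction energy by 1.9 kcal/mol.

For the reaction energy at B3LYP-D3(BJ)/def2-SVP the calculation returns -27.9 kcal/mol for the (methoxycarbonyl)methyl member and -30.0 kcal/mol for the 3,5-difluorophenyl member; the two differ by 2.1 kcal/mol, with the 3,5-difluorophenyl member the lower.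

The difference, the 3,5-difluorophenyl member's reaction energy less the (methoxycarbonyl)methyl member's, is itself a reaction energy: that of a formal exchange, the 3,5-difluorophenyl member's reaction run forwards and the (methoxycarbonyl)methyl member's run backwards.

On going from B3LYP/def2-SVP to B3LYP-D3(BJ)/def2-SVP the reaction energy of the (methoxycarbonyl)methyl member shifts by -0.1 kcal/mol, the one of the 3,5-difluorophenyl member by -0.3 kcal/mol: the difference goes from -1.9 kcal/mol to -2.1 kcal/mol, a change of 0.2 kcal/mol.

Within the class (151 counted pairs from 125 reactions), the median shift of a reaction energy is 0.3 kcal/mol in size, the median change of a difference 0.2 kcal/mol; eight in ten differences change by 0.7 kcal/mol or less; of 97 pairs with a lower member at B3LYP/def2-SVP, that member is still the lower at B3LYP-D3(BJ)/def2-SVP in 89, the other one in none, and the call is too close in 8; that count includes this pair.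

For a pair of the class that was not counted, take the difference as it stands at B3LYP/def2-SVP and use that value at B3LYP-D3(BJ)/def2-SVP: eight pairs out of ten stay within 0.7 kcal/mol; the ranking is kept in 89 of 97 ranked pairs; one reaction energy alone shifts by 0.3 kcal/mol in the median, more than the 0.2 kcal/mol of a difference but short of double; whether either level is right in itself, these counts do not say.

This pair's own difference changes by 0.2 kcal/mol between the two settings, within the rule's 0.7 kcal/mol; the ranking is the same both times: the 3,5-difluorophenyl member lies lower at B3LYP/def2-SVP and at B3LYP-D3(BJ)/def2-SVP.

How often such an estimate holds was counted on some computed cases of the class; for further cases it may hold less often.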